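`C[Si](C)(C)c1cccc[c:7]1[O:1][C:8](C)=[S:3]`

The bond to be made is C7-S3 and the bond to be broken is C7-O1, as drawn in `C[Si](C)(C)c1cccc[c:7]1[O:1][C:8](C)=[S:3]>>C[Si](C)(C)c1cccc[c:7]1[S:3][C:8](C)=[O:1]`. The step drawn here, read from left to right, is a 1,3 shift of an aryl group from oxygen to sulfur in O-aryl thiono compounds.

What stands around the ring carbon that reacts? The reactant, `C[C:8](=[S:3])[O:1][c:7]1ccccc1[Si](C)(C)C`, is a benzene ring whose carbon C7 carries O1. One ring neighbour of C7 bears a trimethylsilyl group through its silicon atom, and the other bears a hydrogen atom.

What hangs on O1? O1 is singly bonded to C7 and to C8. C8 carries a methyl group and a double bond to S3, and S3 is bound to C8 alone. C7, O1, C8 and S3 stand as an open chain in the reactant, with C7 in the ring and S3 at the free end.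

What is new in the product, `C[C:8](=[O:1])[S:3][c:7]1ccccc1[Si](C)(C)C`? The ring carbon C7 now bears S3, and S3 links the ring to C8. O1-C8 rises to a double bond and C8-S3 drops to a single bond. O1 is now a carbonyl oxygen, bound to C8 alone.

B3LYP-D3(BJ)/def2-SVP for energies, geometries and harmonic frequencies alike, an ideal gas at 298.15 K and 1 atm; in this class one molecule passes through the saddle point, and barriers count from the reactant at its lowest located minimum. To the electronic barrier are added the changes in zero-point energy and thermal enthalpy and the entropy term, which is minus the temperature times the change in entropy. This step's barrier: 41.5 kcal/mol in electronic energy, 40.5 kcal/mol in free energy; the correction is -1.0 kcal/mol. The class is counted over 253 steps: their median correction is -1.1 kcal/mol, and four in five of them fall between -1.8 kcal/mol and -0.4 kcal/mol; the step told here lies inside that range. Taking 1.1 kcal/mol off the electronic barrier of each of these steps gave the one in free energy to within 0.7 kcal/mol in at least four cases in five: the margin to keep. Checked on this step itself: 40.4 kcal/mol from the rule, 40.5 kcal/mol from the calculation, a distance of 0.1 kcal/mol, inside the margin.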